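In the step as drawn, `Brc1c(c(Br)c(O)cc1O)C/C=C\Cc1c(cc(Cl)c([c:2]1)OC[CH:7]=[CH2:6])O>>c1c(c(C/C=C\Cc2c(c(cc(c2Br)O)O)Br)[c:2]2c(OC[CH:7][CH2:6]2)c1Cl)O`, the radical sits on C2 of the chlorinated ring. One neighbour of C2 bears the oxygen of the allyl ether; the other bears the chain that runs to the second ring with its two bromines. The allyl group finishes in the methylene C6, joined by a double bond to C7. One bond forms, C6-C2, and C6-C7 turns into a single bond. The radical in the product sits on C7.

The step is a closure of a six-membered ring by an aryl radical on an allyl group.

The forecaster reasoned that the aryl radical would be very reactive. It expected a strongly exothermic step and an early transition state with a long forming bond. The forecaster assumed that addition at the unsubstituted methylene end would be easy. It expected the cost to come from the short tether through oxygen. The forecaster reasoned that freezing the allyl rotors would add free energy because the transition state would lose entropy.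

Now the geometry. For the alkene, the calculation yields a C6-C7 length of 1.32 Å at the path's reactant end. Next comes C6-C7 measuring 1.35 Å in the transition structure, beside C6-C2 measuring 2.32 Å at the saddle. The forecast of 2.28 Å for C6-C2 proved 0.04 Å too short. The finished ring has C6-C2 measuring 1.51 Å at the product end, with C6-C7 of length 1.49 Å at the end of the path.

Only then the height of the step. Gas-phase free energy (low modes treated after Grimme, 298 K, 1 atm) is meant, counted from the minimum at the start of the path. The energies and geometries were produced by OrbMol v2, which is a neural network potential. The ring closure has a barrier that comes to 6.9 kcal/mol. The blind guess of 9.5 kcal/mol for the barrier turned out 2.6 kcal/mol too high. Last comes a -35.9 kcal/mol reaction energy from one end of the path to the other. The barrier rests on one initial conformer. The potential was fitted to ωB97M-V/def2-TZVPD.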